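Question: how high is the barrier for the ring opening of `C[C@H]1CN=CO1` to `[CH-]=[N+]=C[C@H](C)O`, and how does that number depend on the level of theory at which it is evaluated?

Answer. Three bonds are made or broken in `C[C@@H]1[O:5][CH:7]=[N:6][CH2:2]1>>C[C@H]([OH:5])[CH:2]=[N+:6]=[CH-:7]`. O5-H2 forms, C7-O5 breaks and C2-H2 breaks. The reactant `C[C@@H]1[O:5][CH:7]=[N:6][CH2:2]1` is a five-membered ring in which O5 and N6 are both joined to C7, while C2 is the ring methylene carbon next to N6. The hydrogen H2 leaves C2 and ends on O5, and the ring opens between C7 and O5. In the product `C[C@H]([OH:5])[CH:2]=[N+:6]=[CH-:7]`, O5 is the oxygen of a hydroxyl group on the carbon that bears the methyl group. C2-N6, drawn single in the ring, rises to a double bond. N6 is drawn with a positive formal charge and C7 with a negative one, and these three atoms make up an open chain.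

The saddle point and the minima on both sides of it were optimised at B3LYP-D3(BJ)/def2-SVP in the gas phase; every other level is a single point on those geometries. A convention comes before any energy: energies are given in electronic energy at B3LYP-D3(BJ)/def2-SVP in the gas phase, unless something else is named, and a barrier is counted from the minimum at the reactant end of the path.

What does the hydrogen transfer with ring opening cost at each of the three levels? For this step, on the geometries optimised at B3LYP-D3(BJ)/def2-SVP, the saddle point's and those of the minima on both sides, the barrier in electronic energy above the minimum at the reactant end of the path in the gas phase comes to 89.0 kcal/mol at B3LYP-D3(BJ)/def2-SVP, 90.6 kcal/mol at M06-2X/def2-TZVP and 89.4 kcal/mol at ωB97M-V/def2-TZVP.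

How do the two ends of the path lie relative to each other? At the geometry's own level the calculation finds a 49.8 kcal/mol reaction energy in electronic energy between the minima at the two ends of the path at B3LYP-D3(BJ)/def2-SVP in the gas phase. The next level has a 52.9 kcal/mol reaction energy in electronic energy between the minima at the two ends of the path at M06-2X/def2-TZVP//B3LYP-D3(BJ)/def2-SVP in the gas phase. The third level yields a 55.4 kcal/mol reaction energy in electronic energy between the minima at the two ends of the path at ωB97M-V/def2-TZVP//B3LYP-D3(BJ)/def2-SVP in the gas phase.

How far does the barrier differ from that of the geometry's own level? For the one, set against B3LYP-D3(BJ)/def2-SVP, M06-2X/def2-TZVP//B3LYP-D3(BJ)/def2-SVP raises the barrier, counted from the minimum at the reactant end of the path, by 1.6 kcal/mol, both in electronic energy in the gas phase. For the other, set against B3LYP-D3(BJ)/def2-SVP, ωB97M-V/def2-TZVP//B3LYP-D3(BJ)/def2-SVP moves the barrier, counted from the minimum at the reactant end of the path, by 0.4 kcal/mol, which counts as about the same, both in electronic energy in the gas phase.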